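`CC(C)C[C:9]1=[CH:4][C@@H:5](C)[O:6][C:1](=O)[CH2:2]1`

The reactant is a six-membered ring with one oxygen in it. C1 carries a doubly bonded oxygen and a single bond to the ring oxygen O6. C2 is a methylene group between C1 and C9. C9 bears the isobutyl side chain and a double bond to C4, which holds one hydrogen. C5 is joined to C4 and O6 and bears a methyl group and one hydrogen.

What does the step do to these atoms? As drawn, it runs `CC(C)C[C:9]1=[CH:4][C@@H:5](C)[O:6][C:1](=O)[CH2:2]1>>CC(C)C[C:9](/[CH:4]=[CH:5]/C)=[CH2:2].O=[C:1]=[O:6]`. The step drawn here, read from left to right, is a retro-hetero-Diels-Alder loss of carbon dioxide from a 3,6-dihydro-2-pyranone to a diene. Reading across the arrow, C2-C1 breaks and C5-O6 breaks. C2-C9 rises to a double bond, C4-C5 rises to a double bond, and O6-C1 rises to a double bond. C9-C4 drops to a single bond. What remains is the diene `C=C(/C=C/C)CC(C)C` beside carbon dioxide, `O=C=O`.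

That list of bonds says nothing yet about the height of the climb. A sceptic wants three things settled before accepting any single figure. How high is the barrier? From which structure is it counted? Which level of theory stands behind it?

The terms come first: energies are given in electronic energy at ωB97M-V/def2-TZVP//B3LYP-D3(BJ)/def2-SVP in the gas phase, unless something else is named, and a barrier is counted from the reactant at its lowest located minimum. On those terms, the calculation finds a barrier of 39.4 kcal/mol in electronic energy above the reactant at its lowest located minimum at ωB97M-V/def2-TZVP//B3LYP-D3(BJ)/def2-SVP in the gas phase.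

Now the starting point. One molecule enters the step, and the question is which of its structures carries the zero of the count. The path has a minimum of its own at the reactant end, a starting point in its own right. Taken from there, the count comes to a barrier of 39.5 kcal/mol in electronic energy above the minimum at the reactant end of the path at ωB97M-V/def2-TZVP//B3LYP-D3(BJ)/def2-SVP in the gas phase.

Next comes the level of theory. What does one and the same saddle point give when the geometries stay as they are and only the energy evaluation changes? The barrier in electronic energy above the reactant at its lowest located minimum in the gas phase, always with the saddle point and the minima on both sides as optimised at B3LYP-D3(BJ)/def2-SVP, comes to 34.3 kcal/mol at B3LYP-D3(BJ)/def2-SVP, 33.4 kcal/mol at B3LYP/6-31G(d), 39.1 kcal/mol at PBE0-D3(BJ)/def2-SVP, 41.6 kcal/mol at ωB97X-D/def2-SVP and 39.4 kcal/mol at ωB97M-V/def2-TZVP.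

How far does each of these stand from the level that produced the geometries? Take them in turn. Set against B3LYP-D3(BJ)/def2-SVP, B3LYP/6-31G(d)//B3LYP-D3(BJ)/def2-SVP moves the barrier, counted from the reactant at its lowest located minimum, by 0.8 kcal/mol, which counts as about the same, both in electronic energy in the gas phase. Next, set against B3LYP-D3(BJ)/def2-SVP, PBE0-D3(BJ)/def2-SVP//B3LYP-D3(BJ)/def2-SVP raises the barrier, counted from the reactant at its lowest located minimum, by 4.9 kcal/mol, both in electronic energy in the gas phase. Last in this set, set against B3LYP-D3(BJ)/def2-SVP, ωB97X-D/def2-SVP//B3LYP-D3(BJ)/def2-SVP raises the barrier, counted from the reactant at its lowest located minimum, by 7.3 kcal/mol, both in electronic energy in the gas phase.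

One question remains: where does the step lead, once the ring has opened and carbon dioxide has left? The step has a 4.2 kcal/mol reaction energy in electronic energy between the minima at the two ends of the path at ωB97M-V/def2-TZVP//B3LYP-D3(BJ)/def2-SVP in the gas phase. It also shows a 2.9 kcal/mol reaction energy in electronic energy between the minima at the two ends of the path at B3LYP-D3(BJ)/def2-SVP in the gas phase.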